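Notes to self on this one. The bonds to sort out in `O=[S@:9]1[O:5][CH2:6][CH:8]=[CH:4][C@@H:1]1c1ccccc1Cl>>O=[S:9]=[O:5].Clc1ccccc1/[CH:1]=[CH:4]\[CH:8]=[CH2:6]`: C1-S9 and C6-O5 break, and no new bond joins atoms that start apart.

The step drawn here, read from left to right, is a retro-hetero-Diels-Alder loss of sulfur dioxide from a sultine to a diene.

Reactant first, `O=[S@:9]1[O:5][CH2:6][CH:8]=[CH:4][C@@H:1]1c1ccccc1Cl`. It is a six-membered ring; going around it gives S9, O5, C6, C8, C4, C1 and back to S9. S9 has its two ring bonds, to O5 and to C1, plus a double bond to one further oxygen outside the ring, which carries no label. The drawing gives stereo marks at S9 and at C1. C1 carries one hydrogen and an aryl group, a phenyl ring with chlorine on the carbon next to the point of attachment. That aryl group is the one substituent on the four ring carbons. C4 and C8 carry one hydrogen each and share the carbon-carbon double bond of the ring. C6 is a methylene, joined to O5 and to C8.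

Now the two fragments. Cutting C1-S9 and C6-O5 opens the ring at two places, and the six ring atoms fall into two sets. S9, O5 and the outside oxygen stay linked as sulfur dioxide, `O=[S:9]=[O:5]`, and O5-S9 rises to a double bond. The carbons stay linked as one chain, C1, C4, C8, C6, which is the diene `[CH2:6]=[CH:8]/[CH:4]=[CH:1]\c1ccccc1Cl`. Along that chain C1-C4 rises to a double bond, C4-C8 drops to a single bond, and C8-C6 rises to a double bond. No hydrogen moves: C1, C4 and C8 each keep one, and C6 keeps two, now as the terminal methylene of the diene. The aryl group stays on C1, at the other end of the chain. As drawn, the aryl group and C8 stand on the same side of the new C1-C4 double bond.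

The calculation has the reacting atoms form a ring of six atoms at the saddle point, and the shape there is endo.

At B3LYP-D3(BJ)/def2-SVP in the gas phase: electronic energies, counted from the minimum at the reactant end of the path; a bond's progress is the share made of its change in Wiberg bond order between the path's two ends. The barrier comes to 23.2 kcal/mol, the reaction energy to +9.0 kcal/mol. At the saddle point C1-S9 measures 2.44 Å (bond order 0.32) and C6-O5 measures 1.89 Å (bond order 0.46). 57%: so far, on the mean, the two breaking bonds have come at the saddle point; over 276 steps of the class, computed alike, the median is 55%, and the middle eight tenths run from 53% to 57%: this step lies at the upper edge of that span, within a point of its end. Of these steps the half with a reaction energy of +7.3 kcal/mol or under has its saddle points at a median of 54%, the other half at 56%: in this class the bonds have come less far at the saddle points of the less uphill steps; this step is of the more uphill half. Three classes, computed alike and ordered by their median reaction energies, each with that median and, behind it, the median of how far the bonds have come at its saddle points: 395 steps of the kind a 1,3-dipolar cycloaddition of a nitrile sulfide to an alkyne: -75.2 kcal/mol, 18%; 54 steps of the kind a 1,4-shift of a hydrogen from the syn alkyl group of a carbonyl oxide to its end oxygen: -17.3 kcal/mol, 44%; this step's own class, 276 steps: +7.3 kcal/mol, 55%. In this step's class the bonds have come within 2 points of the class's median in eight of ten or more of the steps: so much to allow for on a next step of the class; less far the less uphill that next step is.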